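How high is the barrier of this step, and which of its numbers do I quote?

Start with the drawing: `[CH:2]#[N+:1][NH-:6].COc1cccc(C[C:7]#[CH:3])c1>>COc1cccc(C[c:7]2[nH:6][n:1][cH:2][cH:3]2)c1`. In the first reactant, C2 bears one hydrogen and N6 bears one hydrogen, with N1 between them. N1 carries a formal positive charge and N6 a formal negative one. In the alkyne, C3 bears a hydrogen and C7 bears a methylene group. That methylene joins a benzene ring with a methoxy group on it. As drawn, from left to right, this step is a 1,3-dipolar cycloaddition of a nitrile imine to an alkyne. C2-C3 and N6-C7 form, and the product holds a ring of five atoms.

Before any calculation, what could the structures suggest? The forecaster reasoned that a dipole with only hydrogens should be small and reactive. The forecaster thought that the methylene should insulate the aryl ring from the triple bond. The forecaster assumed an early transition state, and it expected the benzyl group near C7 to cost little. The forecaster concluded that the addition should face a low barrier. The forecaster reasoned that two pi bonds would give way to two new single bonds and that the high-energy dipole would be consumed. It expected the new ring to bring stabilization of its own, and it expected the step to be strongly downhill.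

Now let us fix the terms for a figure: what follows is electronic energy at ωB97M-V/def2-TZVP on geometries from B3LYP-D3(BJ)/def2-SVP in the gas phase, with each barrier counted from the separated molecules, wherever nothing else is named. On that footing, the calculation arrives at a 7.6 kcal/mol barrier at ωB97M-V/def2-TZVP//B3LYP-D3(BJ)/def2-SVP in the gas phase, in electronic energy, above the separated molecules. The blind forecast of 11.0 kcal/mol for the barrier in electronic energy above the separated molecules at ωB97M-V/def2-TZVP//B3LYP-D3(BJ)/def2-SVP in the gas phase lies 3.4 kcal/mol over the calculated value.

That is one number for the saddle point, and the kind of energy can change. Zero-point energy comes first, with an 8.8 kcal/mol barrier at ωB97M-V/def2-TZVP//B3LYP-D3(BJ)/def2-SVP in the gas phase, in electronic energy with zero-point energy, above the separated molecules.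

The enthalpy of activation is the heat content of the saddle point minus that of the separated molecules, with zero-point and thermal motion counted in. For this step it comes out as an 8.2 kcal/mol barrier at ωB97M-V/def2-TZVP//B3LYP-D3(BJ)/def2-SVP in the gas phase, in enthalpy, above the separated molecules. Free energy is the next kind, and there the calculation has a 20.4 kcal/mol barrier at ωB97M-V/def2-TZVP//B3LYP-D3(BJ)/def2-SVP in the gas phase, in free energy (harmonic, 1 atm), above the separated molecules. The treatment of the low modes comes next, with a 21.0 kcal/mol barrier at ωB97M-V/def2-TZVP//B3LYP-D3(BJ)/def2-SVP in the gas phase, in free energy (low modes after Grimme, 1 atm), above the separated molecules. The standard state is the remaining choice, with an 18.5 kcal/mol barrier at ωB97M-V/def2-TZVP//B3LYP-D3(BJ)/def2-SVP in the gas phase, in free energy (harmonic, 1 M), above the separated molecules and a 19.1 kcal/mol barrier at ωB97M-V/def2-TZVP//B3LYP-D3(BJ)/def2-SVP in the gas phase, in free energy (low modes after Grimme, 1 M), above the separated molecules.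

Now keep the geometries and change the method: the barrier in electronic energy above the separated molecules in the gas phase, always with the saddle point and the minima on both sides as optimised at B3LYP-D3(BJ)/def2-SVP, comes to 4.2 kcal/mol at B3LYP-D3(BJ)/def2-SVP, 9.1 kcal/mol at M06-2X/def2-TZVP, 5.8 kcal/mol at PBE0-D3(BJ)/def2-TZVP, 7.7 kcal/mol at ωB97X-D/6-311+G(d,p) and 7.6 kcal/mol at ωB97M-V/def2-TZVP. Take the methods one at a time. Set against B3LYP-D3(BJ)/def2-SVP, PBE0-D3(BJ)/def2-TZVP//B3LYP-D3(BJ)/def2-SVP raises the barrier, counted from the separated molecules, by 1.6 kcal/mol; both barriers are in electronic energy in the gas phase. Moving on, set against B3LYP-D3(BJ)/def2-SVP, ωB97X-D/6-311+G(d,p)//B3LYP-D3(BJ)/def2-SVP raises the barrier, counted from the separated molecules, by 3.5 kcal/mol; both barriers are in electronic energy in the gas phase. Finally, set against B3LYP-D3(BJ)/def2-SVP, M06-2X/def2-TZVP//B3LYP-D3(BJ)/def2-SVP raises the barrier, counted from the separated molecules, by 4.9 kcal/mol; both barriers are in electronic energy in the gas phase.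

Where does the step lead? The path ends with a -106.2 kcal/mol reaction energy at ωB97M-V/def2-TZVP//B3LYP-D3(BJ)/def2-SVP in the gas phase, in electronic energy, between the minima at the two ends of the path. A second value is a -103.5 kcal/mol reaction energy at B3LYP-D3(BJ)/def2-SVP in the gas phase, in electronic energy, between the minima at the two ends of the path. The separated molecules show a -112.6 kcal/mol reaction energy at ωB97M-V/def2-TZVP//B3LYP-D3(BJ)/def2-SVP in the gas phase, in electronic energy, between the separate, relaxed molecules of the two sides. The blind forecast of -84.0 kcal/mol for the reaction energy in electronic energy between the separate, relaxed molecules of the two sides at ωB97M-V/def2-TZVP//B3LYP-D3(BJ)/def2-SVP in the gas phase lies 28.6 kcal/mol over the calculated value.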